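`C/[N:6]=[N+:5](\C)[N-:8]C(=O)C(F)(F)F.Cl[C:9]#[CH:4]>>C[N:6]1[N:5](C)[N:8](C(=O)C(F)(F)F)[C:9](Cl)=[CH:4]1`

`C/[N:6]=[N+:5](\C)[N-:8]C1CCC1.Cl[C:9]#[CH:4]>>C[N:6]1[N:5](C)[N:8](C2CCC2)[C:9](Cl)=[CH:4]1`

The pair shown is made of two reactions of a single class: from left to right as drawn, a 1,3-dipolar cycloaddition of an azimine to an alkyne each time.

Both the trifluoroacetyl member and the cyclobutyl member start from the same alkyne, with chlorine on C9 and hydrogen on C4, and from the same chain of three nitrogens, with a methyl group on N6 and another on N5. The left-hand side of each reaction holds two separate molecules: that alkyne and the azimine, drawn with a double bond N6-N5, a positive charge on N5 and a negative charge on N8. The right-hand side of each holds one molecule, a neutral five-membered ring of N6, N5, N8, C9 and C4. Two bonds are new there, N6-C4 and N8-C9, and they tie the two ends of the chain to the two alkyne carbons. N6-N5 drops to a single bond, and the triple bond C4-C9 is drawn as a double bond in the ring. No bond is gone altogether. One group tells the two members apart, and it stands on N8. In the trifluoroacetyl member, N8 carries a trifluoroacetyl group, bonded through its carbonyl carbon. In the cyclobutyl member, N8 carries a cyclobutyl group, a four-membered carbon ring bonded through one ring carbon. N8 takes one of the new bonds, so the changed group stands directly on an atom whose bonds change, on both sides of each reaction.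

Both reaction energies are defined alike: the difference between the separate, relaxed molecules of the two sides, with the left-hand side subtracted; lower means more negative or less positive, and a lower member is named only where the two differ by more than 1.0 kcal/mol; the four reaction energies are computed at B3LYP-D3(BJ)/def2-SVP for the gas phase; the four numbers rest on the structures optimised at B3LYP-D3(BJ)/def2-SVP, on which the harmonic frequencies are computed at the same level; each free energy is that of ideal gases at 1 atm and 298.15 K; a product that is one molecule has less free motion than the two reactants had, and only the free energy counts that loss of entropy.

Taken in electronic energy, the reaction energy is -65.7 kcal/mol in the trifluoroacetyl member's case and -61.0 kcal/mol in the cyclobutyl member's; the two differ by 4.7 kcal/mol, with the trifluoroacetyl member the lower.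

For the reaction energy in free energy the calculation returns -48.6 kcal/mol for the trifluoroacetyl member and -45.1 kcal/mol for the cyclobutyl member; the difference comes to 3.5 kcal/mol, and the lower value belongs to the trifluoroacetyl member.

On paper, the cyclobutyl member's reaction forwards and the trifluoroacetyl member's backwards add up to an exchange, whose energy is the cyclobutyl member's reaction energy less the trifluoroacetyl member's.

On going from electronic energy to free energy the reaction energy of the trifluoroacetyl member shifts by +17.1 kcal/mol, the one of the cyclobutyl member by +15.9 kcal/mol; the difference was +4.7 kcal/mol and becomes +3.5 kcal/mol: a change of 1.2 kcal/mol.

For 570 pairs from 377 reactions of the class, signs aside, the median is 17.1 kcal/mol for a reaction energy's shift and 0.7 kcal/mol for a difference's change, and 1.3 kcal/mol bounds the change in eight pairs out of ten; of 447 pairs with a lower member in electronic energy, that member is still the lower in free energy in 418, the other one in 1, and the call is too close in 28; this pair is part of that count.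

In the case of one more pair from this class, estimate the difference in free energy by the one in electronic energy; eight times out of ten the two lie within 1.3 kcal/mol; the ranking is kept in 418 of 447 ranked pairs; one reaction energy alone shifts by 17.1 kcal/mol in the median, at least double the 0.7 kcal/mol of a difference; the counts compare one setting with the other and give no verdict on the harmonic treatment.

This pair: a change of 1.2 kcal/mol in the difference, within the 1.3 kcal/mol that covers eight pairs in ten; the ranking is the same both times: the trifluoroacetyl member lies lower in electronic energy and in free energy.

How often such an estimate holds was counted on some computed cases of the class; for further cases it may hold less often.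

With the geometries unchanged, a better level, ωB97M-V/def2-TZVP, gives electronic reaction energies of -63.2 kcal/mol for the trifluoroacetyl member and -60.3 kcal/mol for the cyclobutyl member.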